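In `C[C:5]1(C)[O:9][CH:3]=[C:1]1c1cccc([N+](=O)[O-])c1>>C[C:5](C)=[C:1](c1cccc([N+](=O)[O-])c1)[CH:3]=[O:9]` the bond O9-C5 breaks, and no pair of atoms that stood apart becomes bonded. In the same step O9-C3 rises to a double bond, C1-C5 rises to a double bond and C3-C1 drops to a single bond. The reactant holds a four-membered ring of one oxygen and three carbons, and the product holds no ring apart from the nitrophenyl ring. C5 carries two methyl groups and C1 carries the nitrophenyl ring, and each keeps these groups across the step. C3 keeps its hydrogen and ends as a carbonyl carbon attached to C1.

The step drawn here, read from left to right, is a four-electron ring opening of a 2H-oxete.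

What number stands for the barrier of this step? How does that number move from one kind of energy to the next, how far does it shift when other levels are applied to the same geometries, and what does a continuum medium do to it? Where, in energy, does the step end?

The setting, unless another is named: electronic energy, ωB97M-V/def2-TZVP//B3LYP-D3(BJ)/def2-SVP, the gas phase; a barrier is measured from the reactant at its lowest located minimum. For the opening of the ring, the calculation gives a barrier of 27.8 kcal/mol at ωB97M-V/def2-TZVP//B3LYP-D3(BJ)/def2-SVP in the gas phase, in electronic energy, above the reactant at its lowest located minimum.

The kinds of energy can now be taken in turn. With the zero-point term comes a barrier of 26.0 kcal/mol at ωB97M-V/def2-TZVP//B3LYP-D3(BJ)/def2-SVP in the gas phase, in electronic energy with zero-point energy, above the reactant at its lowest located minimum. Enthalpy is the next kind on the way. The enthalpy of activation is the enthalpy of the transition state minus that of the reactant, at constant pressure. For this saddle point the calculation has a barrier of 26.0 kcal/mol at ωB97M-V/def2-TZVP//B3LYP-D3(BJ)/def2-SVP in the gas phase, in enthalpy, above the reactant at its lowest located minimum. Free energy then enters, as a barrier of 25.9 kcal/mol at ωB97M-V/def2-TZVP//B3LYP-D3(BJ)/def2-SVP in the gas phase, in free energy (harmonic, 1 atm), above the reactant at its lowest located minimum. A different treatment of the low modes gives a barrier of 25.9 kcal/mol at ωB97M-V/def2-TZVP//B3LYP-D3(BJ)/def2-SVP in the gas phase, in free energy (low modes after Grimme, 1 atm), above the reactant at its lowest located minimum. The standard state is the remaining choice, and it appears in a barrier of 25.9 kcal/mol at ωB97M-V/def2-TZVP//B3LYP-D3(BJ)/def2-SVP in the gas phase, in free energy (harmonic, 1 M), above the reactant at its lowest located minimum and, with both choices made, in a barrier of 25.9 kcal/mol at ωB97M-V/def2-TZVP//B3LYP-D3(BJ)/def2-SVP in the gas phase, in free energy (low modes after Grimme, 1 M), above the reactant at its lowest located minimum. The level of the geometry optimisation offers the same comparison. There, the barrier, counted from the reactant at its lowest located minimum, falls by 1.8 kcal/mol when enthalpy takes the place of electronic energy at B3LYP-D3(BJ)/def2-SVP in the gas phase, and the barrier, counted from the reactant at its lowest located minimum, falls by 1.9 kcal/mol when free energy (harmonic, 1 atm) takes the place of electronic energy at B3LYP-D3(BJ)/def2-SVP in the gas phase.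

The structures can stay as they are while the level of theory varies. In the calculation, one set of structures, the saddle point and the minima on both sides as optimised at B3LYP-D3(BJ)/def2-SVP, gives a barrier in electronic energy above the reactant at its lowest located minimum in the gas phase of 24.0 kcal/mol at B3LYP-D3(BJ)/def2-SVP, 30.2 kcal/mol at M06-2X/def2-TZVP, 29.2 kcal/mol at ωB97X-D/def2-SVP and 27.8 kcal/mol at ωB97M-V/def2-TZVP. Two of these values can also be read as shifts. Set against B3LYP-D3(BJ)/def2-SVP, M06-2X/def2-TZVP//B3LYP-D3(BJ)/def2-SVP raises the barrier, counted from the reactant at its lowest located minimum, by 6.2 kcal/mol, both in electronic energy in the gas phase. Likewise, set against B3LYP-D3(BJ)/def2-SVP, ωB97X-D/def2-SVP//B3LYP-D3(BJ)/def2-SVP raises the barrier, counted from the reactant at its lowest located minimum, by 5.2 kcal/mol, both in electronic energy in the gas phase.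

Three continuum media close the survey. The barrier, counted from the reactant at its lowest located minimum, falls by 2.0 kcal/mol on the way from the gas phase into a conductor-like polarizable continuum model of acetonitrile, at B3LYP-D3(BJ)/def2-SVP, in electronic energy. Under a second model of that medium, the barrier, counted from the reactant at its lowest located minimum, falls by 1.9 kcal/mol on the way from the gas phase into the SMD (solvation model based on density) continuum model of acetonitrile, at B3LYP-D3(BJ)/def2-SVP, in electronic energy. With the medium changed once more, the barrier, counted from the reactant at its lowest located minimum, falls by 1.1 kcal/mol on the way from the gas phase into a conductor-like polarizable continuum model of toluene, at B3LYP-D3(BJ)/def2-SVP, in electronic energy.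

That leaves the open-chain product at the far end of the path. The step ends with a reaction energy of -16.0 kcal/mol at ωB97M-V/def2-TZVP//B3LYP-D3(BJ)/def2-SVP in the gas phase, in electronic energy, between the minima at the two ends of the path. The calculation also has a reaction energy of -18.2 kcal/mol at B3LYP-D3(BJ)/def2-SVP in the gas phase, in electronic energy, between the minima at the two ends of the path.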